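The forecaster thought at once of a hydrogen shift between two atoms that are already bonded to each other. The starting material is `[CH3:3]/[N:2]=[C:1]1/COCO1`, a five-membered ring with two oxygens that carries an exocyclic imine, and the imine nitrogen N2 bears a methyl group, C3. In the step at hand H3 leaves that methyl carbon and ends up on the nitrogen next door: C3-H3 breaks and N2-H3 forms. The product is drawn as `[CH2-:3][NH:2][C:1]1=[O+]COC1`, with a negative formal charge on C3 and a positive one on the ring oxygen attached to C1. The three reacting atoms, C3, H3 and N2, make a ring of three at the transition state.

The forecaster reasoned that a hydrogen bridging two bonded neighbours would have poor orbital overlap and short contacts, so it expected a very costly crossing. It mistakenly thought that the carbanion on C3 could not spread its charge anywhere, though the product is an azomethine ylide in which that charge is shared with C1; it also thought that the positive end on the ring side would get only slight help from the second ring oxygen. With nothing around the molecule to ease either charge, the product should lie high above the neutral imine in the forecaster's view. On those grounds the forecaster expected a transition state that looks like the product. The carbon-hydrogen bond should then be stretched a good way toward breaking, and the nitrogen-hydrogen contact should be close to its final value. The forecaster judged that nothing in the molecule would ease the climb.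

Now to what the calculation gives, geometry before energy. According to the calculation, the path has a single stage. The saddle point has N2-H3 at 1.14 Å and C3-H3 at 1.48 Å at the transition state, and it carries a single imaginary frequency of 1541i cm-1. For reference, the calculation gives C3-H3 measuring 1.10 Å at the reactant end of the path and N2-H3 measuring 1.02 Å at the product end of the path.

A word on definitions is needed for the electronic side: by bond order is meant the Wiberg bond order in the IAO basis, by charge the IAO charge, at B3LYP-D3(BJ)/def2-SVP. By that count N2-H3 stands at 65% of its change in bond order at the transition state, and C3-H3 stands at 67% of its change in bond order. The charges at the carbon are worth a look as well: the calculation finds C3 with a charge of -0.28 e at the reactant end of the path and C3 with a charge of -0.41 e at the transition state.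

The question left is how high the crossing sits and where the path ends. For the energies, the level is M06-2X/def2-TZVP//B3LYP-D3(BJ)/def2-SVP in the gas phase and the energies are given in electronic energy, unless something else is named; a barrier is counted from the minimum at the reactant end of the path. The calculation gives an 81.1 kcal/mol barrier in electronic energy above the minimum at the reactant end of the path at M06-2X/def2-TZVP//B3LYP-D3(BJ)/def2-SVP in the gas phase. The charge-separated product comes with a reaction energy of 50.8 kcal/mol in electronic energy between the minima at the two ends of the path at M06-2X/def2-TZVP//B3LYP-D3(BJ)/def2-SVP in the gas phase.

That leaves the guesses, one at a time. On the height of the crossing, the blind forecast of 78.0 kcal/mol for the barrier in electronic energy above the minimum at the reactant end of the path at M06-2X/def2-TZVP//B3LYP-D3(BJ)/def2-SVP in the gas phase came out 3.1 kcal/mol too low. On the look of the saddle point, the blind forecast that the transition state would be late holds: this is a late transition state. On the new bond to nitrogen, the blind forecast of 1.25 Å for N2-H3 at the transition state came out 0.11 Å too long, which counts as a hit. On the bond to the methyl carbon, the forecast of 1.50 Å for C3-H3 came out 0.02 Å too long, which counts as a hit.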